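`CC[C@@:1]1(C2CCCC2)[CH2:3][C:7](=O)[O:4]1>>CC[C:1](C1CCCC1)=[CH2:3].O=[C:7]=[O:4]`

`CC[C@@:1]1(c2cc(F)cc(F)c2)[CH2:3][C:7](=O)[O:4]1>>CC[C:1](c1cc(F)cc(F)c1)=[CH2:3].O=[C:7]=[O:4]`

The two reactions shown share their class: either one, taken from left to right as drawn, is a loss of carbon dioxide from a beta-lactone ([2+2] cycloreversion to an alkene).

Both reactions have on the left-hand side a four-membered ring of C1, C3, C7 and O4, with a carbonyl oxygen on C7 and an ethyl group on C1. The left-hand side of each is this one molecule; the right-hand side of each is two molecules, an alkene and carbon dioxide. The alkene holds C1 and C3, with C3 as its methylene end, and the carbon dioxide holds C7, O4 and the carbonyl oxygen. On the right-hand side, two bonds of the ring are gone: C3-C7 breaks and C1-O4 breaks. Of the two remaining ring bonds, C3-C1 rises to a double bond and O4-C7 rises to a double bond. The one group that is changed stands on C1. In the cyclopentyl member it is a saturated five-membered carbon ring, joined to C1 through one of its ring carbons. In the 3,5-difluorophenyl member it is a benzene ring, joined to C1 through one ring carbon and bearing a fluorine atom at each of the two positions meta to that carbon. On the left-hand side, the group sits on C1, a ring atom bonded to both C3 and O4. On the right-hand side, it sits on C1 as an alkene carbon, at the other end of the double bond from C3, and the carbon dioxide carries none of it.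

Reaction energies are ranked with their signs, the more negative being the lower, and not ranked at 1.0 kcal/mol or less apart; reactants and products keep their gas-phase structures, and the solvent model is applied to these in a single-point calculation; the level B3LYP-D3(BJ)/def2-SVP and electronic energy are common to the four reaction energies; a reaction energy is, for both members, the difference between the separate, relaxed molecules of the two sides, left-hand side subtracted from right-hand side. The cyclopentyl member's reaction energy in the gas phase amounts to -4.5 kcal/mol, the 3,5-difluorophenyl member's to -7.7 kcal/mol, so that the 3,5-difluorophenyl member lies 3.2 kcal/mol lower. The reaction energies in a conductor-like polarizable continuum model of toluene are -2.7 kcal/mol (the cyclopentyl member) and -6.3 kcal/mol (the 3,5-difluorophenyl member), so that the 3,5-difluorophenyl member lies 3.6 kcal/mol lower. Run the 3,5-difluorophenyl member's reaction forwards and the cyclopentyl member's backwards, on paper: the energy of that exchange is the 3,5-difluorophenyl member's reaction energy less the cyclopentyl member's. As the medium changes, the cyclopentyl member's reaction energy shifts by +1.8 kcal/mol, the 3,5-difluorophenyl member's by +1.4 kcal/mol; the difference was -3.2 kcal/mol and becomes -3.6 kcal/mol: a change of 0.4 kcal/mol. For this class the count runs over 196 pairs, which draw on 106 reactions: by size, reaction energies shift by 1.4 kcal/mol in the median and differences change by 0.3 kcal/mol; eight in ten differences change by no more than 0.5 kcal/mol; ranking is possible in the gas phase for 140 pairs: in the conductor-like model of toluene the ranking comes out the same in 133, opposite in none, too close to call in 7; this pair was itself counted for the class. Looking ahead to the next pair of this class, estimate the difference in the conductor-like model of toluene by the one in the gas phase; eight times out of ten the two lie within 0.5 kcal/mol; the ranking is kept in 133 of 140 ranked pairs; for a single reaction energy the median shift is 1.4 kcal/mol: at least twice a difference's 0.3 kcal/mol; whether the continuum model is right in itself, these counts do not say. This pair: a change of 0.4 kcal/mol in the difference, within the 0.5 kcal/mol that covers eight pairs in ten; and the 3,5-difluorophenyl member keeps the lower reaction energy from the gas phase to the conductor-like model of toluene.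

How often such an estimate holds was counted on some computed cases of the class; for further cases it may hold less often.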